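The question is which bonds change in the step `C[C:2](C)=[CH2:6].N[NH:1][CH2:7]O>>C[CH:2](C)[CH3:6].N/[N:1]=[CH:7]\O` and how high its barrier stands. The alkene `[CH2:6]=[C:2](C)C` has two methyl groups on C2, and C6 is its methylene end, joined to C2 by the double bond. In `N[NH:1][CH2:7]O`, N1 bears an amino group, the hydrogen H1 and C7, while C7 bears a hydroxyl group, the hydrogen H7 and one further hydrogen. The steps of one class all share one pattern of changing bonds between the same elements; in this step two carbon-hydrogen bonds form, a carbon-hydrogen bond breaks, a hydrogen-nitrogen bond breaks, a carbon-nitrogen single bond becomes a double bond and a carbon-carbon double bond becomes a single bond; the members are steps that start from two molecules, taken from a public data set and computed anew. The sorting looks at the changing bonds and at which of them share an atom, at nothing beyond in the molecules; the members hold up to 10 non-hydrogen atoms.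

The alkene takes up one hydrogen at each end of its double bond, and both hydrogens come from the neighbouring atoms N1 and C7 of the other molecule. H7 is the hydrogen that C7 gives up and C2 receives: H7-C7 breaks and C2-H7 forms. H1 is the hydrogen that N1 gives up and C6 receives: H1-N1 breaks and C6-H1 forms. In the same step C7-N1 rises to a double bond and C2-C6 drops to a single bond. At the saddle point the reacting atoms form a ring of six atoms: C2, C6, H1, N1, C7 and H7. In the alkane `C[CH:2](C)[CH3:6]`, C2 now bears the former H7 beside its three carbon neighbours, and C6 is a methyl group carrying the former H1. In `N/[N:1]=[CH:7]\O`, N1 and C7 share a double bond, with the amino group on N1 and the hydroxyl group and one hydrogen on C7.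

The two barriers are taken from the separated molecules; one level serves throughout, B3LYP-D3(BJ)/def2-SVP, for geometries and harmonic frequencies too; free energies are for ideal gases at 1 atm each, 298.15 K; in this class two molecules meet at the saddle point. The Gibbs free energy of activation is the electronic barrier plus the changes in zero-point energy and thermal enthalpy, plus the entropy term, which is minus the temperature times the change in entropy. A correction of +8.6 kcal/mol leads from this step's barrier of 32.6 kcal/mol in electronic energy to 41.2 kcal/mol in free energy. By itself the entropy term is +12.9 kcal/mol: two molecules that moved freely are one unit at the saddle point, and that motion is now vibration. Four in five of 51 counted steps of the class show a correction from +7.5 kcal/mol to +9.2 kcal/mol, median +8.4 kcal/mol; this step's correction lies inside that range. A margin of 0.9 kcal/mol around the electronic barrier plus 8.4 kcal/mol took in at least four in five of these steps: keep it for a further step. Here: 32.6 kcal/mol plus 8.4 kcal/mol makes 41.0 kcal/mol, against 41.2 kcal/mol computed: 0.2 kcal/mol apart, inside the margin. This step's electronic barrier is better taken from ωB97M-V/def2-TZVP, which on the same geometries gives 44.8 kcal/mol.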